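Let us start with the bonds. In `C[CH:6]([CH3:1])[C:7](N)(O)[O:5]N` the carbon C6 carries the methyl carbon C1, and its neighbour C7 carries the oxygen O5 of the aminooxy group, next to an amino and a hydroxyl group. In `C[CH:6]([O:5]N)[C:7](N)(O)[CH3:1]` the two substituents have changed places. Reading one drawing against the other, we see that C7-C1 forms and C6-O5 forms, while C6-C1 breaks and C7-O5 breaks. The central link between C6 and C7 stays single in both drawings. The reacting atoms C1, C6, C7 and O5 make a ring of four atoms at the transition state. Which other reactions change the same four bonds, and what can they tell us about this one before we look at its own saddle point?

The members of the class share this much: C7-C1 and C6-O5 form, and C6-C1 and C7-O5 break, from one reactant molecule, in the RGD1 data set, computed anew at B3LYP-D3(BJ)/def2-SVP. Nothing else is shared by rule. The numbers of the class are counted over the 57 reactions of this class from the RGD1 data set that we have computed anew, each with a path of our own that joins its two ends.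

Before we lean on such a collection we want to know how closely it speaks for its own entries. For energies we fix our convention once: the level is ωB97M-V/def2-TZVP//B3LYP-D3(BJ)/def2-SVP in the gas phase and the energies are given in electronic energy, unless something else is named; a barrier is counted from the minimum at the reactant end of the path. Tested on itself, the card shows a mean absolute error of 4.1 kcal/mol for the card's own estimate of the barrier in electronic energy (the median of the other members), each member left out in turn.

Now the anchor. We write on the board a median barrier of the class of 86.7 kcal/mol in electronic energy above the minimum at the reactant end of the path. That number is a median, and it is not this reaction's barrier.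

What does the card say for our swap of C1 and O5? Here the class card's estimate of 86.6 kcal/mol for the barrier in electronic energy above the minimum at the reactant end of the path at ωB97M-V/def2-TZVP//B3LYP-D3(BJ)/def2-SVP in the gas phase, made without this reaction, came out 6.2 kcal/mol too low.

Then we turn to the case itself. How high is the climb, and where does the path end? The computed path for this rearrangement has a barrier of 92.8 kcal/mol in electronic energy above the minimum at the reactant end of the path at ωB97M-V/def2-TZVP//B3LYP-D3(BJ)/def2-SVP in the gas phase. Between its two ends we find a reaction energy of 3.1 kcal/mol in electronic energy between the minima at the two ends of the path at ωB97M-V/def2-TZVP//B3LYP-D3(BJ)/def2-SVP in the gas phase.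

The geometry of the four-atom ring remains. How wide is the spread of distances in the collection? For the carbon-carbon bond that forms, the card has a 10th-percentile C7-C1 length of 2.06 Å at the transition states of the class and a 90th-percentile C7-C1 length of 2.33 Å. For the other three it offers a median C6-O5 length of 2.38 Å, a median C6-C1 length of 2.23 Å and a 10th-percentile C7-O5 length of 1.93 Å.

How do the card's estimates of the four distances stand beside our own saddle point? The optimised saddle point has lengths of 2.27 Å for C7-C1 and 2.02 Å for C6-O5 and 2.21 Å for C6-C1 and 2.45 Å for C7-O5 at the transition state. On the carbon side, the class card's estimate of 2.15 Å for C7-C1 at the transition state, made without this reaction, came out 0.12 Å too short, and the class card's estimate of 2.23 Å for C6-C1 at the transition state, made without this reaction, came out 0.02 Å too long. On the oxygen side, the class card's estimate of 2.39 Å for C6-O5 at the transition state, made without this reaction, came out 0.37 Å too long, and the class card's estimate of 2.17 Å for C7-O5 at the transition state, made without this reaction, came out 0.28 Å too short.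

Distances alone do not tell us how far a bond has changed, and for that we need a second convention: by bond order is meant the Wiberg bond order in the IAO basis, at B3LYP-D3(BJ)/def2-SVP. Which of the two breaking bonds has gone further? By that measure, at the transition state, C7-O5 is further along than C6-C1. And how do the forming bonds stand against the breaking ones? At C7, at the transition state, C7-C1 is less advanced than C7-O5, and C7-O5 is further along than C6-O5 at the transition state. For the methyl carbon, C6-C1 is further along than C7-C1 at the transition state, and at the transition state, C6-O5 is less advanced than C6-C1. Where along the path does the saddle point lie? In the calculation, this is a central transition state.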